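We start at the board with what the forecaster could see: the two structures, the bonds that change, the level and the medium. It could see no number of the calculation, neither an energy nor a length. Let us put the reaction up where all of us can read it: `CC[N:2]=[N+:6]=[N-:5].Brc1ccc([C:9]#[CH:4])cc1>>CC[n:2]1[n:6][n:5][c:9](-c2ccc(Br)cc2)[cH:4]1`. As drawn, from left to right, this step is a 1,3-dipolar cycloaddition of an azide to an alkyne. Partner A is `CC[N:2]=[N+:6]=[N-:5]`, which bears N2, N5 and N6, and partner B is `[CH:4]#[C:9]c1ccc(Br)cc1`, which bears C4 and C9.

Let us read the drawing slowly. The azide is a chain of three nitrogens. N2 carries the ethyl group, N6 stands in the middle with its plus charge, and N5 is the terminal nitrogen with its minus charge. The alkyne is a terminal one: C9 carries the bromophenyl ring and C4 carries the hydrogen. Two bonds form, N2-C4 and N5-C9, and they close a five-membered ring of N2, N6, N5, C9 and C4. The bonds N2-N6, N6-N5 and C4-C9 remain as bonds of that ring.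

Now let us keep the numbers covered for a moment. What would somebody expect from those structures alone? The forecaster judged the electronic bias between the two partners to be small. It reasoned that both partners would have to bend before either new bond is well established, and that this bending would give the addition its barrier. The forecaster reasoned that the bromophenyl group would polarise the triple bond and make C4 the more nucleophilic end. N5 should be the more electrophilic end of the azide; the forecaster mistook N5-C9 for the better electronic match, though those polarities would pair N5 with C4, and so expected N5-C9 to be the shorter forming bond. The ethyl group was thought to hinder N2-C4 a little and leave it the longer one. Both forming bonds should be far from their final lengths at the saddle point. The forecaster concluded that the large energy release on forming the ring would put the transition state early.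

Now we uncover the board and turn to the calculation, where the path has a single stage. Let us take the saddle point bond by bond, beginning at the nitrogen with the ethyl group. The optimised structure has N2-C4 measuring 2.14 Å at the transition state. The forecast of 2.30 Å for N2-C4 came out 0.16 Å too long. At the carbon with the bromophenyl ring, the computed structure has N5-C9 measuring 2.28 Å. The forecast of 2.15 Å for N5-C9 came out 0.13 Å too short, which counts as a hit. But the guess that N5-C9 would be the shorter forming bond does not hold: N2-C4 is the shorter one. For comparison we write the finished ring beside them, with N2-C4 measuring 1.36 Å at the product end of the path and N5-C9 measuring 1.37 Å.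

Distances are one measure, and we want bonding as well. The bond orders are of Wiberg's kind, in the IAO basis and the charges are IAO charges, at B3LYP-D3(BJ)/def2-SVP. The two forming bonds stand at an N2-C4 bond order of 0.30 at the transition state and an N5-C9 bond order of 0.26. The three bonds of the old skeleton stand at an N2-N6 bond order of 1.46, an N6-N5 bond order of 2.14 and a C4-C9 bond order of 2.49. How far has each forming bond come? N2-C4 stands at 23% of its change in bond order, and N5-C9 stands at 20% of its change in bond order. The two forming bonds have made 21% of their change in bond order on average. N2-C4 and N5-C9 are about equally far along at the transition state. The blind forecast that the transition state would be early holds: the saddle point is early.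

Let us write the frontier orbitals on the board next. Partner A has the HOMO of partner A at -7.0 eV at B3LYP-D3(BJ)/def2-SVP and the LUMO of partner A at -0.7 eV at B3LYP-D3(BJ)/def2-SVP. Partner B has the HOMO of partner B at -6.5 eV at B3LYP-D3(BJ)/def2-SVP and the LUMO of partner B at -1.4 eV at B3LYP-D3(BJ)/def2-SVP. Across the pair we find a gap of 5.6 eV from the HOMO of partner A to the LUMO of partner B at B3LYP-D3(BJ)/def2-SVP and a gap of 5.8 eV from the HOMO of partner B to the LUMO of partner A at B3LYP-D3(BJ)/def2-SVP. Now the charge on each partner. Partner A has given up 0.04 e of charge at the transition state, and partner B has taken up 0.04 e of charge at the transition state.

That leaves the energy. The setting, unless another is named: electronic energy with zero-point energy, ωB97M-V/def2-TZVP//B3LYP-D3(BJ)/def2-SVP, the gas phase, with a barrier measured from the separated molecules. Over the whole step the calculation gives a -71.4 kcal/mol reaction energy between the separate, relaxed molecules of the two sides, in electronic energy with zero-point energy at ωB97M-V/def2-TZVP//B3LYP-D3(BJ)/def2-SVP in the gas phase. Let us take the two partners at the saddle point one at a time. The electronic distortion energy of partner A at B3LYP-D3(BJ)/def2-SVP in the gas phase, 17.0 kcal/mol, is larger than that of partner B, 9.3 kcal/mol. The 17.0 kcal/mol of electronic energy to distort partner A, the 9.3 kcal/mol of electronic energy to distort partner B and the electronic interaction energy of -11.9 kcal/mol between them add up to the barrier of 14.4 kcal/mol in electronic energy above the separated molecules at B3LYP-D3(BJ)/def2-SVP in the gas phase. For the climb itself the calculation gives a 20.4 kcal/mol barrier above the separated molecules, in electronic energy with zero-point energy at ωB97M-V/def2-TZVP//B3LYP-D3(BJ)/def2-SVP in the gas phase. The blind forecast of 22.0 kcal/mol for the barrier in electronic energy with zero-point energy above the separated molecules at ωB97M-V/def2-TZVP//B3LYP-D3(BJ)/def2-SVP in the gas phase came out 1.6 kcal/mol too high, which counts as a hit.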